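Notes to self, on one saddle point and its several barriers. The step as drawn: `FC(F)(F)[C:7]#[N+:6][O-:4].C/[CH:2]=[N:8]/c1ccc(Cl)cc1>>C[C@@H:2]1[O:4][N:6]=[C:7](C(F)(F)F)[N:8]1c1ccc(Cl)cc1`. In the first partner, C7 carries the trifluoromethyl group and is triply bonded to N6, which holds O4; the formal charges sit on N6 (plus) and O4 (minus). In the second partner, C2 carries a methyl group and a hydrogen and is double-bonded to N8, and N8 carries the chlorophenyl ring. The step drawn here, read from left to right, is a 1,3-dipolar cycloaddition of a nitrile oxide to an imine. Two bonds form, C7-N8 and O4-C2, while C7-N6 drops to a double bond and N8-C2 drops to a single bond. The product has a five-membered ring made of C2, O4, N6, C7 and N8, with the methyl group still on C2, the trifluoromethyl group on C7 and the chlorophenyl ring on N8.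

What is open? How high is the barrier of this step? Counted from where? And how far does the number move when the level changes on the same geometries?

The convention comes before any number: unless something else is named, an energy here is an electronic energy at ωB97M-V/def2-TZVP on geometries from B3LYP-D3(BJ)/def2-SVP in the gas phase, and a barrier is counted from the separated molecules. For this step the calculation gives a barrier of 7.2 kcal/mol in electronic energy above the separated molecules at ωB97M-V/def2-TZVP//B3LYP-D3(BJ)/def2-SVP in the gas phase.

Now a second count for the same step. In the calculation the same saddle point carries a barrier of 13.8 kcal/mol in electronic energy above the complex of the two partners at ωB97M-V/def2-TZVP//B3LYP-D3(BJ)/def2-SVP in the gas phase. How far apart do the two zeros lie? Counted from the complex of the two partners the barrier in electronic energy at B3LYP-D3(BJ)/def2-SVP in the gas phase is 9.3 kcal/mol higher than counted from the separated molecules. The depth of the complex is no sharp number here: in a double-zeta basis close partners borrow each other's basis functions, and that lowers both the complex and the transition state by a few kcal/mol against the separated molecules.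

Now keep the geometries and swap the level. On the geometries optimised at B3LYP-D3(BJ)/def2-SVP, the saddle point's and those of the minima on both sides, the barrier in electronic energy above the separated molecules in the gas phase comes to 2.4 kcal/mol at B3LYP-D3(BJ)/def2-SVP, 9.9 kcal/mol at B3LYP/6-31G(d), 9.0 kcal/mol at M06-2X/def2-TZVP, 9.6 kcal/mol at ωB97X-D/def2-TZVP and 7.2 kcal/mol at ωB97M-V/def2-TZVP. Next come the shifts against the geometry's own level, one at a time. To begin, set against B3LYP-D3(BJ)/def2-SVP, B3LYP/6-31G(d)//B3LYP-D3(BJ)/def2-SVP raises the barrier, counted from the separated molecules, by 7.5 kcal/mol, both in electronic energy in the gas phase. Next, set against B3LYP-D3(BJ)/def2-SVP, M06-2X/def2-TZVP//B3LYP-D3(BJ)/def2-SVP raises the barrier, counted from the separated molecules, by 6.6 kcal/mol, both in electronic energy in the gas phase. Then, set against B3LYP-D3(BJ)/def2-SVP, ωB97X-D/def2-TZVP//B3LYP-D3(BJ)/def2-SVP raises the barrier, counted from the separated molecules, by 7.2 kcal/mol, both in electronic energy in the gas phase.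

Where does the step lead? The step shows a -41.1 kcal/mol reaction energy in electronic energy between the minima at the two ends of the path at ωB97M-V/def2-TZVP//B3LYP-D3(BJ)/def2-SVP in the gas phase. The path also has a -32.9 kcal/mol reaction energy in electronic energy between the minima at the two ends of the path at B3LYP-D3(BJ)/def2-SVP in the gas phase.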